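What happens to the bonds of this sulfilimine, and what barrier does the step have?

Start with what sits on the reacting atoms in `CC(C)S(=O)(=O)[N:5]=[S@:3](C)[CH2:7][CH3:9]>>[CH2:9]=[CH2:7].CC(C)S(=O)(=O)[NH:5][S:3]C`.

As drawn, from left to right, this step is a syn elimination of a sulfilimine over five centres, the nitrogen taking the beta hydrogen, giving an alkene and a sulfenamide.

S3 carries three groups as drawn: a methyl group, an ethyl group joined through C7, and N5. N5 is drawn double-bonded to S3 and single-bonded to a sulfonyl sulfur, and that sulfur bears two oxygens and an isopropyl group. C7 is a methylene carbon between S3 and C9. C9 is the methyl end of the ethyl group, and H9 is one of its three hydrogens.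

One bond forms and two break: H9-N5 forms, H9-C9 breaks, and C7-S3 breaks. With those changes the ethyl group leaves S3 as the alkene `[CH2:9]=[CH2:7]`, in which C9-C7 rises to a double bond. The other product is the sulfenamide `C[S:3][NH:5]S(=O)(=O)C(C)C`. In it, N5 bears the former H9, the sulfonyl group and S3, and its link to S3 is drawn single. S3 now bears just the methyl group and N5.

Both barriers count from the reactant at its lowest located minimum, at B3LYP-D3(BJ)/def2-SVP, with geometries and harmonic frequencies of that level, as an ideal gas at 298.15 K and 1 atm; in this class one molecule passes through the saddle point. Three terms lead from the electronic barrier to the free energy of activation: zero-point energy, thermal enthalpy, and minus the temperature times the entropy, each as a change. For this step the calculation gives 25.2 kcal/mol in electronic energy and 21.2 kcal/mol in free energy: its correction is -4.0 kcal/mol. -0.1 kcal/mol is the entropy term by itself: translation and nearly all rotation of the single molecule carry through to the saddle point unchanged. Among 95 steps of this class the correction runs from -4.2 kcal/mol to -3.1 kcal/mol in four cases of five, with -3.6 kcal/mol as its median; the step told here lies inside that range. A margin of 0.6 kcal/mol around the electronic barrier less 3.6 kcal/mol took in at least four in five of these steps: keep it for a further step. Here: 21.6 kcal/mol with the median correction, 21.2 kcal/mol by the calculation: 0.4 kcal/mol apart, inside the margin. With the geometries unchanged, a better level, ωB97M-V/def2-TZVP, gives this step an electronic barrier of 34.3 kcal/mol.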